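If I keep one saddle point and switch the level of theory, what becomes of the barrier of this step?

Three bonds are at stake in `Fc1ccc([C:4]#[CH:6])cc1.C1CO[BH:8]O1>>Fc1ccc([C:4](=[CH2:6])[B:8]2OCCO2)cc1`: C4-B8 forms, C6-H8 forms, and B8-H8 breaks. C4-C6 is drawn triple on the left and double on the right. Boron atom B8 stands in a five-membered ring with two oxygen atoms and carries H8; C4 bears the fluorinated benzene ring, and C6 is the end carbon of the alkyne. As drawn, from left to right, this step is a hydroboration of an alkyne by a free monomeric borane, boron and hydrogen adding to one side over four centres.

The saddle point and the minima on both sides were optimised at B3LYP-D3(BJ)/def2-SVP, and every other level in this answer is a single point on those structures. Two questions are open for each level: how high does the saddle point lie, and how much energy separates the two sides? A third question waits behind them: how far does each barrier stand from the first one? Unless the sentence names something else, read every energy as electronic energy at B3LYP-D3(BJ)/def2-SVP in the gas phase and every barrier as measured from the separated molecules.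

Begin with the level of the optimisation. The step has a barrier that comes to 30.6 kcal/mol above the separated molecules, in electronic energy at B3LYP-D3(BJ)/def2-SVP in the gas phase. Its two sides are set apart by a reaction energy of -50.9 kcal/mol between the separate, relaxed molecules of the two sides, in electronic energy at B3LYP-D3(BJ)/def2-SVP in the gas phase.

Now keep the functional and take another basis set, which gives B3LYP-D3(BJ)/6-31G(d). The step comes out with a barrier that comes to 32.9 kcal/mol above the separated molecules, in electronic energy at B3LYP-D3(BJ)/6-31G(d)//B3LYP-D3(BJ)/def2-SVP in the gas phase. For the two sides the calculation yields a reaction energy of -51.0 kcal/mol between the separate, relaxed molecules of the two sides, in electronic energy at B3LYP-D3(BJ)/6-31G(d)//B3LYP-D3(BJ)/def2-SVP in the gas phase. How far is this barrier from the first one? From B3LYP-D3(BJ)/def2-SVP to B3LYP-D3(BJ)/6-31G(d)//B3LYP-D3(BJ)/def2-SVP the barrier, counted from the separated molecules, rises by 2.3 kcal/mol; both barriers are in electronic energy in the gas phase.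

Next, keep the basis set of the optimisation and take another functional, which gives PBE0-D3(BJ)/def2-SVP. Here the step has a barrier that comes to 24.0 kcal/mol above the separated molecules, in electronic energy at PBE0-D3(BJ)/def2-SVP//B3LYP-D3(BJ)/def2-SVP in the gas phase. Its two sides stand at a reaction energy of -55.5 kcal/mol between the separate, relaxed molecules of the two sides, in electronic energy at PBE0-D3(BJ)/def2-SVP//B3LYP-D3(BJ)/def2-SVP in the gas phase. And the distance from the first barrier? From B3LYP-D3(BJ)/def2-SVP to PBE0-D3(BJ)/def2-SVP//B3LYP-D3(BJ)/def2-SVP the barrier, counted from the separated molecules, falls by 6.6 kcal/mol; both barriers are in electronic energy in the gas phase.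

A third functional comes in two basis sets, and ωB97X-D/def2-SVP is the first of them. The step now shows a barrier that comes to 29.1 kcal/mol above the separated molecules, in electronic energy at ωB97X-D/def2-SVP//B3LYP-D3(BJ)/def2-SVP in the gas phase. Its two sides come with a reaction energy of -52.8 kcal/mol between the separate, relaxed molecules of the two sides, in electronic energy at ωB97X-D/def2-SVP//B3LYP-D3(BJ)/def2-SVP in the gas phase. Set against the first barrier, from B3LYP-D3(BJ)/def2-SVP to ωB97X-D/def2-SVP//B3LYP-D3(BJ)/def2-SVP the barrier, counted from the separated molecules, falls by 1.5 kcal/mol; both barriers are in electronic energy in the gas phase.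

The second of the pair is ωB97X-D/def2-TZVP. With it the step has a barrier that comes to 34.4 kcal/mol above the separated molecules, in electronic energy at ωB97X-D/def2-TZVP//B3LYP-D3(BJ)/def2-SVP in the gas phase. The two sides are then parted by a reaction energy of -48.0 kcal/mol between the separate, relaxed molecules of the two sides, in electronic energy at ωB97X-D/def2-TZVP//B3LYP-D3(BJ)/def2-SVP in the gas phase. What is the distance this time? From B3LYP-D3(BJ)/def2-SVP to ωB97X-D/def2-TZVP//B3LYP-D3(BJ)/def2-SVP the barrier, counted from the separated molecules, rises by 3.8 kcal/mol; both barriers are in electronic energy in the gas phase.

Last comes a pairing in which functional and basis set both differ from those of the optimisation. The step carries a barrier that comes to 34.0 kcal/mol above the separated molecules, in electronic energy at M06-2X/6-311+G(d,p)//B3LYP-D3(BJ)/def2-SVP in the gas phase. Its two sides stand at a reaction energy of -47.2 kcal/mol between the separate, relaxed molecules of the two sides, in electronic energy at M06-2X/6-311+G(d,p)//B3LYP-D3(BJ)/def2-SVP in the gas phase. One more time, then, the first barrier goes beside this one: from B3LYP-D3(BJ)/def2-SVP to M06-2X/6-311+G(d,p)//B3LYP-D3(BJ)/def2-SVP the barrier, counted from the separated molecules, rises by 3.4 kcal/mol; both barriers are in electronic energy in the gas phase.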